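`CC(C)O/[CH:6]=[CH:5]/[C:7](C)=[N+:4]=[N-:2]`

An isopropoxy group sits on C6, a methyl group sits on C7, and C7 also carries the two diazo nitrogens N4 and N2, as the labelled reaction shows: `CC(C)O/[CH:6]=[CH:5]/[C:7](C)=[N+:4]=[N-:2]>>CC(C)O[C@H:6]1[CH:5]=[C:7](C)[N:4]=[N:2]1`. C6 and C5 each bear one hydrogen. In the reactant, C6 and C5 are joined by a double bond and C5 and C7 by a single bond, while N4 carries the positive formal charge and N2 the negative one. These five atoms, C6, C5, C7, N4 and N2, make up an open chain with C6 at one end and N2 at the other. The product is a five-membered ring and carries no formal charges. The new bond is C6-N2, which joins the two ends of the chain. In the drawing, C6-C5 drops to a single bond, C5-C7 rises to a double bond and C7-N4 drops to a single bond. N4-N2 is drawn double on both sides. C6 ends with four single bonds, to the ring atoms C5 and N2, to the isopropoxy oxygen and to its hydrogen, and it is drawn as a stereocentre. The methyl group stays on C7 and the isopropoxy group stays on C6.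

The step drawn here, read from left to right, is a 1,5-electrocyclisation of a vinyldiazo compound to a 3H-pyrazole.

Unless the sentence names something else, read every energy as electronic energy at B3LYP-D3(BJ)/def2-SVP in the gas phase and every barrier as measured from the minimum at the reactant end of the path. Bond orders are Wiberg bond orders in the IAO basis and charges are IAO charges. Along the path the bonds change in one stage. Along the path, the atoms to look at are C6 and N2. In the calculation, at 24% of the stretch of the path in which the bonds change, the electronic energy at B3LYP-D3(BJ)/def2-SVP in the gas phase is 20.3 kcal/mol above the minimum at the reactant end of the path, with C6-N2 at 2.38 Å (bond order 0.27). Where does the transition state lie? The transition state lies at 33% of the stretch of the path in which the bonds change. How far has the bond change come at that saddle point? Judged by how far the bond change has come at the transition state, 34% (under 40% early, over 60% late), the transition state is early; the per cent of the stretch says where it lies on the way, which is another measure. How high is the saddle point? The calculation gives a barrier of 21.1 kcal/mol at B3LYP-D3(BJ)/def2-SVP in the gas phase, in electronic energy, above the minimum at the reactant end of the path, beside a barrier of 21.2 kcal/mol at ωB97M-V/def2-TZVP//B3LYP-D3(BJ)/def2-SVP in the gas phase, in electronic energy, above the minimum at the reactant end of the path. Where on the path does the change in C6-N2 reach its midpoint? C6-N2 is half changed at 45% of the stretch of the path in which the bonds change. C6-N2 is again the bond to look at. On the computed path, at 74% of the stretch of the path in which the bonds change, the electronic energy at B3LYP-D3(BJ)/def2-SVP in the gas phase is 10.9 kcal/mol above the minimum at the reactant end of the path, with C6-N2 at 1.82 Å (bond order 0.74). The path goes on beyond the point at 74% of that stretch: the energy there is still 15.8 kcal/mol above the minimum at the product end of the path. The calculation gives a reaction energy of -4.9 kcal/mol at B3LYP-D3(BJ)/def2-SVP in the gas phase, in electronic energy, between the minima at the two ends of the path. With the geometries unchanged, a better level, ωB97M-V/def2-TZVP, gives this step a reaction energy of -13.8 kcal/mol.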